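The question: how high is the barrier of this step at each of four levels of theory, on one set of optimised geometries?

In `C/[C:2](C1OCCO1)=[S+:1]\[O-:6]`, C2 carries a methyl group and a dioxolane ring and is joined by a double bond to S1, which bears O6, with a formal positive charge on sulfur and a formal negative charge on oxygen. In `C[CH:7]=[CH2:3]`, C7 carries a methyl group and C3 is a methylene end. The step as drawn is `C/[C:2](C1OCCO1)=[S+:1]\[O-:6].C[CH:7]=[CH2:3]>>C[C@@:2]1(C2OCCO2)[S:1][O:6][C@@H:7](C)[CH2:3]1`. As drawn, from left to right, this step is a 1,3-dipolar cycloaddition of a sulfine (a thiocarbonyl oxide) to an alkene.

Two bonds form, C2-C3 and O6-C7, and the product holds a ring of five atoms: S1, O6, C7, C3 and C2. C2-S1 drops to a single bond, and C3-C7 drops to a single bond. At the saddle point the reacting atoms form a ring of five atoms, and the shape is exo.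

The saddle point and the minima on both sides were optimised at B3LYP-D3(BJ)/def2-SVP, and each other level is a single point on those geometries. What does each of those levels do to the barrier, counted against the geometry's own level? How high is the barrier at each one? And what is the reaction energy at each?

For the numbers, what follows is electronic energy at B3LYP-D3(BJ)/def2-SVP in the gas phase wherever nothing else is named, with each barrier counted from the separated molecules.

Take the shifts one by one. Going from B3LYP-D3(BJ)/def2-SVP to M06-2X/def2-TZVP//B3LYP-D3(BJ)/def2-SVP, in electronic energy in the gas phase, raises the barrier, counted from the separated molecules, by 10.5 kcal/mol. Next in line, going from B3LYP-D3(BJ)/def2-SVP to ωB97M-V/def2-TZVP//B3LYP-D3(BJ)/def2-SVP, in electronic energy in the gas phase, raises the barrier, counted from the separated molecules, by 10.7 kcal/mol. For the third single point, going from B3LYP-D3(BJ)/def2-SVP to ωB97X-D/def2-SVP//B3LYP-D3(BJ)/def2-SVP, in electronic energy in the gas phase, raises the barrier, counted from the separated molecules, by 4.9 kcal/mol.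

Now the barriers themselves, in the same order of levels. On the geometries optimised at B3LYP-D3(BJ)/def2-SVP, the saddle point's and those of the minima on both sides, the barrier in electronic energy above the separated molecules in the gas phase comes to 11.1 kcal/mol at B3LYP-D3(BJ)/def2-SVP, 21.6 kcal/mol at M06-2X/def2-TZVP, 21.9 kcal/mol at ωB97M-V/def2-TZVP and 16.1 kcal/mol at ωB97X-D/def2-SVP.

The energy balance of the whole step remains. In the calculation it opens with a reaction energy in electronic energy between the separate, relaxed molecules of the two sides at B3LYP-D3(BJ)/def2-SVP in the gas phase that comes to -46.6 kcal/mol. Next comes a reaction energy in electronic energy between the separate, relaxed molecules of the two sides at M06-2X/def2-TZVP//B3LYP-D3(BJ)/def2-SVP in the gas phase that comes to -39.5 kcal/mol. The third entry is a reaction energy in electronic energy between the separate, relaxed molecules of the two sides at ωB97M-V/def2-TZVP//B3LYP-D3(BJ)/def2-SVP in the gas phase that comes to -39.1 kcal/mol. The last of the four is a reaction energy in electronic energy between the separate, relaxed molecules of the two sides at ωB97X-D/def2-SVP//B3LYP-D3(BJ)/def2-SVP in the gas phase that comes to -52.2 kcal/mol.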